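Student: How close can somebody come to the barrier and the transition state of this step from the structures alone?

Tutor: Start with what the forecaster could see and what it could not. It could see the structures and the bonds that change, and it could see no number of the calculation. Here is the step as drawn: `N#Cc1cccc([N:2]=[N+:4]=[N-:6])c1.COC(=O)C[C:9]#[CH:3]>>COC(=O)C[c:9]1[n:6][n:4][n:2](-c2cccc(C#N)c2)[cH:3]1`.

As drawn, from left to right, this step is a 1,3-dipolar cycloaddition of an azide to an alkyne.

Partner A is `N#Cc1cccc([N:2]=[N+:4]=[N-:6])c1`, which bears N2, N4 and N6, and partner B is `[CH:3]#[C:9]CC(=O)OC`, which bears C3 and C9.

Take the structures slowly. In partner A the chain of nitrogens runs N2, N4, N6, with N2 attached to an aryl ring, and that ring carries a cyano group. In partner B, C3 is the terminal carbon of the triple bond and carries a hydrogen. C9 is the inner carbon, and it carries a methylene joined to the ester group. Two bonds form, N2-C3 and N6-C9. The product has a five-membered ring of three nitrogens and two carbons.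

Now the reasoning from those drawings. The forecaster reasoned that the cyano group would withdraw some electron density from the azide. The forecaster judged that the methylene would insulate the ester group from the triple bond, and it thought the alkyne would be only weakly activated. It expected a barrier of ordinary height for the uncatalysed step. The forecaster expected N2 to pair with the small terminal carbon C3, so N2-C3 should be the shorter forming bond. The forecaster expected N6-C9 to be the longer one, with the methylene and ester arm at C9 in the way of N6. The forecaster reasoned that the step should be strongly exothermic, so the transition state should come early.

Now to the calculation, and to energy first. Unless something else is named, barriers are counted from the separated molecules and given in electronic energy, in the gas phase, at ωB97M-V/def2-TZVP//B3LYP-D3(BJ)/def2-SVP.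

Begin with the cost of distorting the two partners. The electronic distortion energy of partner A at B3LYP-D3(BJ)/def2-SVP in the gas phase, 19.0 kcal/mol, is larger than that of partner B, 7.9 kcal/mol. The remaining term is the interaction between the distorted partners. The 19.0 kcal/mol of electronic energy to distort partner A, the 7.9 kcal/mol of electronic energy to distort partner B and the electronic interaction energy of -12.8 kcal/mol between them add up to the barrier of 14.1 kcal/mol in electronic energy above the separated molecules at B3LYP-D3(BJ)/def2-SVP in the gas phase.

Then the height of the barrier, level by level. The barrier in electronic energy above the separated molecules in the gas phase, always with the saddle point and the minima on both sides as optimised at B3LYP-D3(BJ)/def2-SVP, comes to 14.1 kcal/mol at B3LYP-D3(BJ)/def2-SVP, 20.3 kcal/mol at M06-2X/6-311+G(d,p), 22.7 kcal/mol at M06-2X/def2-TZVP, 21.8 kcal/mol at ωB97X-D/def2-TZVP and 19.8 kcal/mol at ωB97M-V/def2-TZVP. The blind forecast of 23.5 kcal/mol for the barrier in electronic energy above the separated molecules at ωB97M-V/def2-TZVP//B3LYP-D3(BJ)/def2-SVP in the gas phase came out 3.7 kcal/mol too high.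

Between the two sides of the reaction, the calculation has a -74.5 kcal/mol reaction energy at ωB97M-V/def2-TZVP//B3LYP-D3(BJ)/def2-SVP in the gas phase, in electronic energy, between the separate, relaxed molecules of the two sides.

Turn to the two forming bonds at the saddle point. The optimised structure has an N2-C3 distance of 2.22 Å at the transition state. The forecast of 2.15 Å for N2-C3 came out 0.07 Å too short, which counts as a hit. The other new bond has an N6-C9 distance of 2.15 Å. The forecast of 2.30 Å for N6-C9 came out 0.15 Å too long, which counts as a hit. But the guess that N2-C3 would be the shorter forming bond and N6-C9 the longer did not hold. For comparison, the product end has an N2-C3 distance of 1.37 Å at the product end of the path and an N6-C9 distance of 1.37 Å.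

One definition comes before the next question: by bond order is meant the Wiberg bond order in the IAO basis, by charge the IAO charge, at B3LYP-D3(BJ)/def2-SVP. The saddle point carries a bond order of 0.26 for N2-C3 at the transition state and a bond order of 0.30 for N6-C9. Within the two partners, the same structure has a bond order of 2.12 for N4-N6 and a bond order of 2.53 for C3-C9. Measured along the whole path, N2-C3 has made 21% of its change in bond order, and N6-C9 has made 23% of its change in bond order. At the transition state, N6-C9 and N2-C3 are about equally far along. Along the path the bonds change in one stage. The blind forecast that the transition state would be early holds: this is an early transition state.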